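The bonds that have to be made and broken are read from the drawn reaction, `COC(OC)[C:8]#[N+:7][CH-:5]/[CH:2]=[CH:1]/C>>COC(OC)[C:8]1=[N:7][CH:5]=[CH:2][C@H:1]1C`. As drawn, from left to right, this step is a 1,5-electrocyclisation of a C-vinyl nitrile ylide. One bond is new on the product side, C8-C1, and no bond breaks. The reactant is an open chain with formal charges on two neighbouring atoms, a positive charge on N7 and a negative charge on C5. N7 carries a triple bond to C8. C5 bears one hydrogen and is joined to C2, and C2 and C1 share a carbon-carbon double bond drawn trans. C8 bears a dimethoxymethyl group, and C1 bears a methyl group and a hydrogen. The product is a neutral five-membered ring with one nitrogen atom and two double bonds. C8-C1 closes that ring. The triple bond at N7 becomes a double bond to C8, C5-C2 rises to a double bond, and C2-C1 drops to a single bond. C1 is a stereocentre in the product, drawn with one configuration, its four partners being C8, C2, the methyl group and the hydrogen. The two levels differ in how the energy is computed, not in the structures: the geometries are those of B3LYP-D3(BJ)/def2-SVP; reaction energies are differences between the reactant and the product, each at its lowest located minimum; all energies are electronic energies in the gas phase. From B3LYP-D3(BJ)/def2-SVP to ωB97M-V/def2-TZVP this step's reaction energy goes from -40.6 kcal/mol to -49.2 kcal/mol, a shift of -8.6 kcal/mol. Among the 145 steps counted for this class, the same change of level shifts the reaction energy by -8.9 kcal/mol in the median, by -9.8 kcal/mol to -7.4 kcal/mol in eight of ten; this step, one of those counted, lies inside that span. For a further step in this class, its reaction energy at B3LYP-D3(BJ)/def2-SVP less 8.9 kcal/mol stands for the one at ωB97M-V/def2-TZVP; 1.5 kcal/mol is the margin, as far as that span reaches from the median; the margin tells how well the one level can stand in for the other in this class, not how accurate either is. This step by the rule: -40.6 kcal/mol less 8.9 kcal/mol comes to -49.5 kcal/mol; the calculation at ωB97M-V/def2-TZVP has -49.2 kcal/mol; the difference, 0.3 kcal/mol, is inside the margin; if the 8.9 kcal/mol is left out, the gap comes to 8.6 kcal/mol.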